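The structures of `c1ccc([C@@H:1]2[CH:8]=[CH:5][O:7]2)nc1>>c1ccc(/[CH:1]=[CH:8]\[CH:5]=[O:7])nc1` carry one group other than hydrogen at the reacting atoms: a pyridyl group on C1, attached through the ring carbon next to the pyridine nitrogen. That nitrogen is bonded to no reacting atom, and one ring carbon separates it from C1. The ring of the reactant `[CH:5]1=[CH:8][C@@H:1](c2ccccn2)[O:7]1` has four members: three carbons and one oxygen. C1 is its saturated carbon, bonded to the pyridyl group, one hydrogen, O7 and C8, and it is drawn as a stereocentre. C8 and C5 share the ring double bond, and each of them bears one hydrogen. C5 is also bonded to O7, and O7 links C5 to C1.

The step drawn here, read from left to right, is a four-electron ring opening of a 2H-oxete.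

The account of the bonds starts at the ring oxygen. O7-C1 breaks, and this is the one bond of the step that is lost outright. No bond forms between atoms that stand apart in the reactant. O7-C5 rises to a double bond, and C5 with O7 becomes the aldehyde group of the product `[O:7]=[CH:5]/[CH:8]=[CH:1]\c1ccccn1`. C8-C1 rises to a double bond. C5-C8 drops to a single bond. The ring double bond of the reactant is gone, and the four reacting atoms now form an open chain in the sequence C1, C8, C5, O7. Each of the three carbons keeps its one hydrogen, and no hydrogen changes place. The pyridine ring is drawn unchanged on both sides of the arrow.

The pyridyl group stays on C1, which now stands at one end of the chain, and the aldehyde oxygen O7 stands at the other end. C1 has ceased to be a stereocentre and is an alkene carbon in the product. The double bond C8-C1 is drawn with Z geometry: the pyridyl group on C1 and the aldehyde carbon C5 on C8 stand on the same side of it, and a hydrogen stands on each of the two alkene carbons.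

Counted from the minimum at the reactant end of the path, the energies are electronic, at B3LYP-D3(BJ)/def2-SVP in the gas phase; how far a bond has come is measured by the share made of its change in Wiberg bond order from end to end of the path. The barrier comes to 24.6 kcal/mol, the reaction energy to -26.7 kcal/mol. The saddle point in numbers: O7-C1 2.03 Å (bond order 0.48). The 209 steps of its class, computed alike, have a median of 48% for how far the breaking bond has come at the saddle point, and eight of ten lie between 45% and 57%; here it is 50%: this step lies inside that span. Up to a reaction energy of -27.6 kcal/mol, their median, these steps make up the more downhill half, with saddle points at a median of 48%; the other half at 50%: 2 points apart, the more downhill half the less far along, but step by step the tie is weak (a correlation of +0.23 between reaction energy and progress; under +0.50): in this class the two halves do not part clearly; this step is of the less downhill half. From class to class: of the 87 classes computed alike, the third whose median reaction energies are the most downhill (-107.9 kcal/mol to -31.5 kcal/mol) has its classes' saddle points at a median of 27%, the middle third 39%, the third at the uphill end (-9.5 kcal/mol to +39.7 kcal/mol) 51%; this step's class, at -27.6 kcal/mol, is of the middle third; for related steps textbooks know this direction, the more downhill the earlier the saddle point, as the Hammond postulate. Eight of ten or more of the steps of this step's class keep within 9 points of its median; allow for as much on a next step of the class.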